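Which bonds have to be made and broken in `C[CH:6](C)[C:2](C)(C)[O:7][CH:9]=[O:3]>>C[C:6](C)=[C:2](C)C.[O:7]=[CH:9][OH:3]`?

As drawn, from left to right, this step is an ester pyrolysis (syn elimination of an acid from a carboxylic or carbonic ester).

One bond is new on the product side, H6-O3, and two are gone, H6-C6 and C2-O7. H6 passes from C6 to O3, the carbonyl oxygen of the ester. C6-C2 rises to a double bond, O7-C9 rises to a double bond, and C9-O3 drops to a single bond. At the transition state the reacting atoms form a ring of six atoms. On the left stands one molecule, the formate ester `C[CH:6](C)[C:2](C)(C)[O:7][CH:9]=[O:3]`, in which O7 links the formyl carbon C9 to C2. C2 bears two methyl groups besides O7 and C6, and C6 bears two methyl groups besides H6 and C2. On the right stand two molecules. The alkene `C[C:6](C)=[C:2](C)C` carries two methyl groups on each of C6 and C2. The other is formic acid `[O:7]=[CH:9][OH:3]`, with O7 as its carbonyl oxygen and O3 as its hydroxyl oxygen.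

Only the level of the energy changes: the geometries are those of B3LYP-D3(BJ)/def2-SVP; a reaction energy is the difference between the separate, relaxed molecules of the two sides; the energies are electronic, in the gas phase. The reaction energy of this step is 18.7 kcal/mol at B3LYP-D3(BJ)/def2-SVP, 17.8 kcal/mol at ωB97M-V/def2-TZVP: the reaction energy shifts by -0.9 kcal/mol. Within the class, over 220 counted steps, shifts run from -3.3 kcal/mol to -0.9 kcal/mol in eight cases of ten, with a median of -2.0 kcal/mol; this step is among those counted and lies at the upper end of that span. Given a further step of the class, take 2.0 kcal/mol off its reaction energy at B3LYP-D3(BJ)/def2-SVP to estimate the one at ωB97M-V/def2-TZVP, usually to within 1.3 kcal/mol, that span's farthest reach from its median; the margin tells how well the one level can stand in for the other in this class, not how accurate either is. For this step the rule yields 18.7 kcal/mol less 2.0 kcal/mol, that is 16.7 kcal/mol, against 17.8 kcal/mol at ωB97M-V/def2-TZVP; 1.1 kcal/mol apart, inside the margin.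

How often such an estimate holds was counted on some computed cases of the class; for further cases it may hold less often.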